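Question: for the step `C[c:9]1nc[cH:1][n:3][n:7]1.CC(C)(C)[C:4]#[CH:5]>>CC(C)(C)[c:4]1[c:9](C)nc[cH:1][cH:5]1.[N:3]#[N:7]`, how high is the barrier at each level of theory applied to the saddle point, and how far do those barriers lie from the one at the level that located it?

Two bonds form, C9-C4 and C1-C5, and two break, C9-N7 and N3-C1. The ring of `C[c:9]1nc[cH:1][n:3][n:7]1` carries the methyl group on C9 and a hydrogen on C1, and the path from C1 to C9 on one side of the ring runs through N3 and N7, which are bonded to each other. The partner `[CH:5]#[C:4]C(C)(C)C` carries the tert-butyl group on C4 and a hydrogen on C5. In the product `C[c:9]1nc[cH:1][cH:5][c:4]1C(C)(C)C`, C4 is bonded to C9 and C5 to C1, while C4 and C5 stay bonded to each other. N3 and N7 stay bonded to each other as well, and they leave the ring as dinitrogen.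

As drawn, from left to right, this step is a Diels-Alder reaction of a triazine or pyridazine with an alkyne in which dinitrogen leaves in the same kinetic step. From the saddle point the path followed at this level leads down to the aromatic ring and dinitrogen and passes the bicyclic adduct's geometry without stopping at a minimum.

The saddle point and the minima on both sides were optimised at B3LYP-D3(BJ)/def2-SVP in the gas phase, and every other level is a single point on those geometries. Three questions are open. What barrier does each further level give for this saddle point? What reaction energy does each give? How far does each barrier lie from the one at the geometry's own level?

To put numbers on the step, note that unless something else is named, an energy here is an electronic energy at B3LYP-D3(BJ)/def2-SVP in the gas phase and a barrier is counted from the separated molecules. For this saddle point the calculation gives a barrier that comes to 25.3 kcal/mol above the separated molecules, in electronic energy at B3LYP-D3(BJ)/def2-SVP in the gas phase.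

Now the further levels, one functional after another and one basis set after another. Exchanging the functional on the shared basis set yields a barrier that comes to 22.7 kcal/mol above the separated molecules, in electronic energy at PBE0-D3(BJ)/def2-SVP//B3LYP-D3(BJ)/def2-SVP in the gas phase. A third functional on a second basis set brings a barrier that comes to 29.7 kcal/mol above the separated molecules, in electronic energy at ωB97X-D/6-311+G(d,p)//B3LYP-D3(BJ)/def2-SVP in the gas phase. That third functional on a third basis set brings a barrier that comes to 31.4 kcal/mol above the separated molecules, in electronic energy at ωB97X-D/def2-TZVP//B3LYP-D3(BJ)/def2-SVP in the gas phase.

Now the reaction energies, for the same four levels in the same sequence. The step from the two reactants to the two products has a reaction energy that comes to -90.1 kcal/mol between the separate, relaxed molecules of the two sides, in electronic energy at B3LYP-D3(BJ)/def2-SVP in the gas phase. The single point with the exchanged functional has a reaction energy that comes to -91.7 kcal/mol between the separate, relaxed molecules of the two sides, in electronic energy at PBE0-D3(BJ)/def2-SVP//B3LYP-D3(BJ)/def2-SVP in the gas phase. The next single point has a reaction energy that comes to -91.4 kcal/mol between the separate, relaxed molecules of the two sides, in electronic energy at ωB97X-D/6-311+G(d,p)//B3LYP-D3(BJ)/def2-SVP in the gas phase. The remaining single point has a reaction energy that comes to -91.3 kcal/mol between the separate, relaxed molecules of the two sides, in electronic energy at ωB97X-D/def2-TZVP//B3LYP-D3(BJ)/def2-SVP in the gas phase.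

That leaves the distance of each barrier from the geometry's own level, taken in the sequence used above. For the exchanged functional on the shared basis set, from B3LYP-D3(BJ)/def2-SVP to PBE0-D3(BJ)/def2-SVP//B3LYP-D3(BJ)/def2-SVP the barrier, counted from the separated molecules, falls by 2.6 kcal/mol; both barriers are in electronic energy in the gas phase. For the third functional on the second basis set, from B3LYP-D3(BJ)/def2-SVP to ωB97X-D/6-311+G(d,p)//B3LYP-D3(BJ)/def2-SVP the barrier, counted from the separated molecules, rises by 4.4 kcal/mol; both barriers are in electronic energy in the gas phase. For the third functional on the third basis set, from B3LYP-D3(BJ)/def2-SVP to ωB97X-D/def2-TZVP//B3LYP-D3(BJ)/def2-SVP the barrier, counted from the separated molecules, rises by 6.1 kcal/mol; both barriers are in electronic energy in the gas phase.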